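Start with what is drawn: `COC(=O)[CH:1]=[N+:4]=[N-:9].c1coc([C:8]#[CH:7])c1>>COC(=O)[C@H:1]1[N:4]=[N:9][C:8](c2ccco2)=[CH:7]1`. C1 is the diazo carbon: it carries the ester group and one hydrogen, and it is bonded to N4, which is bonded to the terminal N9. On the other partner, C7 is the end carbon of the alkyne and keeps its hydrogen, while C8 carries the furan ring. As drawn, from left to right, this step is a 1,3-dipolar cycloaddition of a diazo compound to an alkyne. Which atoms meet? Two bonds form, C1-C7 and N9-C8. C1-N4 drops to a single bond, and C7-C8 drops from a triple to a double bond. The ring that closes holds five atoms: C1, N4, N9, C8 and C7.

What height would you guess from the structures alone? The forecaster reasoned that the furan ring would donate into the reacting pi system and lower the barrier somewhat against a plain alkyne. The forecaster thought that the ester would raise it slightly by lowering the occupied orbital of the dipole. And the energy of the whole step? The forecaster argued that forming two new sigma bonds should make the step strongly downhill. It reasoned that the ester would lose its conjugation with the diazo unit when C1 became tetrahedral, and that the furan ring would merely trade conjugation with an alkyne for conjugation with an alkene.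

Now to the numbers, and you need one convention for them: unless the sentence names something else, read every energy as electronic energy at ωB97M-V/def2-TZVP on geometries from B3LYP-D3(BJ)/def2-SVP in the gas phase and every barrier as measured from the separated molecules. How high is the saddle point, then? The calculation finds a barrier that comes to 17.0 kcal/mol in electronic energy above the separated molecules at ωB97M-V/def2-TZVP//B3LYP-D3(BJ)/def2-SVP in the gas phase. The blind forecast of 16.5 kcal/mol for the barrier in electronic energy above the separated molecules at ωB97M-V/def2-TZVP//B3LYP-D3(BJ)/def2-SVP in the gas phase turned out 0.5 kcal/mol too low, which counts as a hit.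

Is that the only number you can call the barrier? Go through the kinds of energy one at a time. Zero-point energy is the vibrational energy that every molecule keeps even in its lowest vibrational state. With that term you arrive at a barrier that comes to 17.9 kcal/mol in electronic energy with zero-point energy above the separated molecules at ωB97M-V/def2-TZVP//B3LYP-D3(BJ)/def2-SVP in the gas phase. What about enthalpy? Here you meet a barrier that comes to 17.6 kcal/mol in enthalpy above the separated molecules at ωB97M-V/def2-TZVP//B3LYP-D3(BJ)/def2-SVP in the gas phase. Free energy is the next kind, and the saddle point now stands at a barrier that comes to 30.0 kcal/mol in free energy (harmonic, 1 atm) above the separated molecules at ωB97M-V/def2-TZVP//B3LYP-D3(BJ)/def2-SVP in the gas phase. Turn to the low modes, and you arrive at a barrier that comes to 31.3 kcal/mol in free energy (low modes after Grimme, 1 atm) above the separated molecules at ωB97M-V/def2-TZVP//B3LYP-D3(BJ)/def2-SVP in the gas phase. Then comes the standard state, and the harmonic treatment yields a barrier that comes to 28.2 kcal/mol in free energy (harmonic, 1 M) above the separated molecules at ωB97M-V/def2-TZVP//B3LYP-D3(BJ)/def2-SVP in the gas phase. The treatment of the low modes on that same standard state leaves you with a barrier that comes to 29.4 kcal/mol in free energy (low modes after Grimme, 1 M) above the separated molecules at ωB97M-V/def2-TZVP//B3LYP-D3(BJ)/def2-SVP in the gas phase.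

Where does the step lead? The step has a -50.5 kcal/mol reaction energy in electronic energy between the separate, relaxed molecules of the two sides at ωB97M-V/def2-TZVP//B3LYP-D3(BJ)/def2-SVP in the gas phase. The blind forecast of -40.0 kcal/mol for the reaction energy in electronic energy between the separate, relaxed molecules of the two sides at ωB97M-V/def2-TZVP//B3LYP-D3(BJ)/def2-SVP in the gas phase turned out 10.5 kcal/mol too high. The path shows a -45.5 kcal/mol reaction energy in electronic energy between the minima at the two ends of the path at ωB97M-V/def2-TZVP//B3LYP-D3(BJ)/def2-SVP in the gas phase. The path also shows a -40.8 kcal/mol reaction energy in electronic energy between the minima at the two ends of the path at B3LYP-D3(BJ)/def2-SVP in the gas phase.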